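`C[C@:3]1(C2OCCO2)[CH:8]=[CH:6][C:7]1=O`

Two groups sit on C3 in `C[C@:3]1(C2OCCO2)[CH:8]=[CH:6][C:7]1=O>>C/[C:3](C1OCCO1)=[CH:8]\[CH:6]=[C:7]=O`: a methyl group and a dioxolane ring, attached through its carbon between the two oxygens. C3 is drawn as a stereocentre, and its two remaining bonds run to C7 and C8. C7 is the carbonyl carbon, with C6 as its other carbon neighbour. C6 and C8 each bear one hydrogen and no other group, and the double bond of the ring joins them. The reactant is a ketone whose four-membered carbon ring holds one carbon-carbon double bond. In the step, C7-C3 breaks and the ring opens to a chain. C7-C6 rises to a double bond, and C7 now bears two double bonds, one to oxygen and one to C6, the arrangement of a ketene. C8-C3 rises to a double bond, drawn with the methyl group on C3 cis to C6, and C6-C8 drops to a single bond. The numbers of 33 reactions of our own computing, each, as drawn, an electrocyclic ring opening of a cyclobutenone to a vinylketene, stand together on a card (a summary in numbers, counted over reactions of one class) of this reaction's class; all of them start from a cyclobutenone with one group or two groups at position 4 and a substituted alkyl group at position 2, 3 or 4; of each the card counts the path that forms the new stereogenic double bond in the (E) form. All energies here are electronic, at ωB97M-V/def2-TZVP//B3LYP-D3(BJ)/def2-SVP in the gas phase, and a barrier is measured from the minimum at the reactant end of the path. From 26.1 kcal/mol to 30.9 kcal/mol run the middle eight tenths of the card's barriers; the median of all is 28.2 kcal/mol. For a member left out, the estimate by the others' median lies 1.8 kcal/mol from its calculated barrier on the mean; it comes within two kcal/mol for 67% of the members. Without this reaction in the count the card's median, its estimate, is 28.2 kcal/mol. This reaction's barrier from the calculation itself is 30.9 kcal/mol. That lies at the upper edge of the span of the card's middle eight tenths, within 0.1 kcal/mol of that end. The estimate stands 2.7 kcal/mol too low, which is larger than the 1.8 kcal/mol that the card errs by on the mean. At the saddle point, C7-C3: between 2.08 Å and 2.17 Å in eight of ten of the card's reactions, 2.13 Å by the card's estimate, 2.13 Å in the calculation.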